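The bonds to make and break, each with its atom labels, stand in this reaction: `COC(=O)[C:3]1=[C:5](OC(C)=O)[C@H:2]2O[C@@H:4]1[CH:8]=[CH:1]2>>COC(=O)[c:3]1[c:5](OC(C)=O)[cH:2]o[cH:4]1.[CH:1]#[CH:8]`. The step drawn here, read from left to right, is a retro-Diels-Alder loss of an alkyne from a 7-oxanorbornadiene to a furan.

Two bonds break: C2-C1 and C4-C8. Nothing forms between atoms that were unbonded in the reactant, and the remaining four changes are changes of bond order, at C2-C5, C3-C4, C8-C1 and C5-C3. Note to self: keep that list apart from the two breaking bonds.

Reactant first, `COC(=O)[C:3]1=[C:5](OC(C)=O)[C@@H:2]2[CH:1]=[CH:8][C@H:4]1O2`. It is a bicycle with C2 and C4 as bridgeheads, each bearing one hydrogen. Three links join these two carbons. One is the lone bridging oxygen. One is the unsubstituted pair C1 and C8, joined by a double bond, with one hydrogen on each carbon; C1 is attached to C2, and C8 to C4. The third is the substituted pair C5 and C3, also joined by a double bond; C5 is attached to C2, and C3 to C4. C3 bears the methyl ester group, and C5 bears the acetoxy group through its oxygen. The six carbons by themselves make a six-membered ring, and the oxygen spans it.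

Cutting C2-C1 and C4-C8 releases the unsubstituted pair as acetylene, `[CH:1]#[CH:8]`, in which C8-C1 is a triple bond. What remains is a newly aromatic five-membered ring of C2, C5, C3, C4 and the oxygen, `COC(=O)[c:3]1[cH:4]o[cH:2][c:5]1OC(C)=O`. Drawn with localised bonds, C2-C5 and C3-C4 each gain double-bond character, and C5-C3 drops to a single bond.

The geometries come from B3LYP-D3(BJ)/def2-SVP; the barriers, electronic energies in the gas phase, count from the reactant at its lowest located minimum. This step's barrier reads 39.9 kcal/mol at M06-2X/def2-TZVP and 43.5 kcal/mol at ωB97M-V/def2-TZVP, a move by +3.6 kcal/mol. Over 153 steps of the class, computed alike, that change has a median of +3.8 kcal/mol; its middle eight tenths run from +3.4 kcal/mol to +4.3 kcal/mol: this step lies inside that span. What to allow for on a next step of this class computed alike: 0.5 kcal/mol around the barrier at M06-2X/def2-TZVP with the class's median added, as in eight of ten or more of these steps. For this step too the sum came within the allowance: 43.7 kcal/mol, 0.2 kcal/mol from its barrier at ωB97M-V/def2-TZVP.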